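`C[CH:4](C)[C:8](=O)[CH:3]=[N+:9]=[N-:6]`

Note to self, starting from what sits where. The isopropyl group is attached through its central carbon C4 to the ketone carbon C8, and on the other side of C8 stands C3, which bears one hydrogen and the diazo group N9-N6. The step as drawn is `C[CH:4](C)[C:8](=O)[CH:3]=[N+:9]=[N-:6]>>C[CH:4](C)[CH:3]=[C:8]=O.[N:9]#[N:6]`. The step drawn here, read from left to right, is a Wolff rearrangement. The left side holds one molecule, the diazo ketone `C[CH:4](C)[C:8](=O)[CH:3]=[N+:9]=[N-:6]`, with a positive formal charge on N9 and a negative one on N6. The right side holds two neutral molecules, the ketene `C[CH:4](C)[CH:3]=[C:8]=O` and molecular nitrogen `[N:9]#[N:6]`. New on the product side is C4-C3, which puts the isopropyl group on C3. Gone is C4-C8, the link between the isopropyl group and the ketone carbon. Also gone is C3-N9, which separates the two nitrogens from the carbon skeleton. C8-C3 rises to a double bond, and C8 becomes the central carbon of the ketene, between C3 and the oxygen. N9-N6 is drawn double in the reactant and triple in the product.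

The class is one in which one molecule becomes two; geometries, harmonic frequencies and energies are all computed at B3LYP-D3(BJ)/def2-SVP in the gas phase; a reaction energy here is the product side's energy less the reactant side's, taken between the separate, relaxed molecules of the two sides. This step has an electronic reaction energy of -21.7 kcal/mol; with zero-point energy it stands at -24.5 kcal/mol: a correction of -2.8 kcal/mol. Zero-point energy is what vibrations hold even at absolute zero; two molecules made from one have fewer vibrations together than the one had. Taking every class together, over 8,144 computed steps in which one molecule becomes two, none larger than 24 non-hydrogen atoms, the median correction is -3.8 kcal/mol, four in five from -5.0 kcal/mol to -2.4 kcal/mol; for a step whose class is not counted, that gives: electronic reaction energy less 3.8 kcal/mol, margin 1.4 kcal/mol. Within the class, over 110 counted steps, the correction has its median at -2.9 kcal/mol; -3.0 kcal/mol to -2.7 kcal/mol holds four of five; this step lies inside that range. The reaction energy with zero-point energy of a further step of this class is estimated by its electronic reaction energy less 2.9 kcal/mol, the margin being 0.2 kcal/mol, as far as that range reaches from the median; such a margin covers the correction alone and says nothing of how accurate either reaction energy is. On this step, by the count of molecules alone, -21.7 kcal/mol less 3.8 kcal/mol gives -25.5 kcal/mol, 1.0 kcal/mol from the computed -24.5 kcal/mol: inside the count's margin of 1.4 kcal/mol. With the class known, -21.7 kcal/mol less 2.9 kcal/mol comes to -24.6 kcal/mol, which leaves 0.1 kcal/mol to the computed -24.5 kcal/mol, inside the class's margin of 0.2 kcal/mol; of the two the class's rule lands nearer. With the geometries unchanged, a better level, ωB97M-V/def2-TZVP, gives this step an electronic reaction energy of -32.8 kcal/mol.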